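`C=C[C:2]#[N+:6][O-:5].c1coc([C:7]#[N:4])n1>>C=C[c:2]1[n:6][o:5][c:7](-c2ncco2)[n:4]1`

`C=C[C:2]#[N+:6][O-:5].COC[C:7]#[N:4]>>C=C[c:2]1[n:6][o:5][c:7](COC)[n:4]1`

One class holds both reactions shown: taken from left to right as drawn, either one is a 1,3-dipolar cycloaddition of a nitrile oxide to a cyano group.

One group is the whole change between the two drawings: the oxazol-2-yl member has an oxazol-2-yl group where the methoxymethyl member has a methoxymethyl group. Each left-hand side holds two molecules. One is the nitrile oxide, shared by both members: a vinyl group on C2, C2 triple-bonded to N6, and N6 carrying O5, with a formal plus on N6 and a formal minus on O5. The other is a nitrile, C7 triple-bonded to N4, with the varied group on C7. Each right-hand side is one molecule, a five-membered ring of C2, N6, O5, C7 and N4 with no formal charges. That ring has two bonds absent from the left-hand side: C2-N4 and O5-C7. The triple bonds C2-N6 and N4-C7 are gone, and each pair of atoms stays joined by a double bond in the ring. The varied group sits directly on C7, an atom whose bonds change: on the left on the nitrile carbon, on the right on the ring carbon between O5 and N4. The oxazol-2-yl group is bound to C7 through its ring carbon flanked by oxygen and nitrogen, the methoxymethyl group through its methylene carbon.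

Neither the kind of energy nor the level changes: each number is an electronic reaction energy at B3LYP-D3(BJ)/def2-SVP; lower means further towards the negative; at 1.0 kcal/mol or less apart, two reaction energies are too close to call; the four numbers rest on the structures optimised in the gas phase; either member's reaction energy is a difference between the separate, relaxed molecules of the two sides: right-hand side less left-hand side. In the gas phase the oxazol-2-yl member shows a reaction energy of -57.2 kcal/mol, the methoxymethyl member one of -55.6 kcal/mol: the oxazol-2-yl member is lower in reaction energy by 1.6 kcal/mol. Taken in a conductor-like polarizable continuum model of acetonitrile, the reaction energy is -55.1 kcal/mol in the oxazol-2-yl member's case and -51.5 kcal/mol in the methoxymethyl member's; the two differ by 3.6 kcal/mol, with the oxazol-2-yl member the lower. The methoxymethyl member's reaction energy less the oxazol-2-yl member's equals the energy of an exchange on paper, in which the methoxymethyl member's reaction runs forwards and the oxazol-2-yl member's backwards. The shifts from the gas phase to the conductor-like model of acetonitrile are +2.1 kcal/mol (the oxazol-2-yl member) and +4.1 kcal/mol (the methoxymethyl member); the difference reads +1.6 kcal/mol in the gas phase and +3.6 kcal/mol in the conductor-like model of acetonitrile and so changes by 2.0 kcal/mol. From 45 reactions of this class 60 pairs were formed and counted: one reaction energy shifts by 3.8 kcal/mol and a pair's difference by 0.8 kcal/mol (median sizes); in eight pairs out of ten the difference changes by 1.1 kcal/mol at most; ranking is possible in the gas phase for 39 pairs: in the conductor-like model of acetonitrile the ranking comes out the same in 35, opposite in none, too close to call in 4; this pair is part of that count. Looking ahead to the next pair of this class, estimate the difference in the conductor-like model of acetonitrile by the one in the gas phase; eight times out of ten the two lie within 1.1 kcal/mol; of the 39 ranked pairs the ranking survives in 35; for a single reaction energy the median shift is 3.8 kcal/mol, two times the difference's 0.8 kcal/mol or more; whether the continuum model is right in itself, these counts do not say. This pair: a change of 2.0 kcal/mol in the difference, outside the 1.1 kcal/mol that covers eight pairs in ten; the ranking is the same both times: the oxazol-2-yl member lies lower in the gas phase and in the conductor-like model of acetonitrile.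

How often such an estimate holds was counted on some computed cases of the class; for further cases it may hold less often.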